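`C[C:1]([O:7][C@@H:9](c1ccccc1F)[CH:5]=[CH2:4])=[CH2:6]`

Start with what sits on the reacting atoms. C9 carries an ortho-fluorophenyl ring and is bonded to O7 and to C5. C5 belongs to a vinyl group that ends in the methylene carbon C4. On the other side of O7 stands C1, which carries a methyl group and a double bond to the methylene carbon C6.

The reaction as drawn is `C[C:1]([O:7][C@@H:9](c1ccccc1F)[CH:5]=[CH2:4])=[CH2:6]>>C[C:1](=[O:7])[CH2:6][CH2:4]/[CH:5]=[CH:9]\c1ccccc1F`. As drawn, from left to right, this step is a Claisen-type [3,3]-sigmatropic rearrangement of an allyl vinyl or allyl aryl ether, sulfide or amine.

Drawn this way, C6-C4 forms and O7-C9 breaks. C1-O7 rises to a double bond, giving a ketone. C9-C5 rises to a double bond, drawn cis in the product. C6-C1 drops to a single bond and C5-C4 drops to a single bond. In the calculation, the reacting atoms form a ring of six atoms at the saddle point, in a chair.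

The forecaster reasoned that the methyl group on C1 would help the developing ketone and ease the barrier slightly. It expected the aryl group on C9 to ease the barrier noticeably, with the ortho fluorine tempering that help slightly. The forecaster argued that O7-C9 would break ahead of the other changes and leave partial positive character on a benzylic carbon. It expected a strong pull from trading a carbon-carbon double bond and a carbon-oxygen single bond for a carbon-oxygen double bond and a carbon-carbon single bond. It also expected conjugation of the aryl group with the new double bond to add to that pull. The forecaster judged that the cis geometry would make the reaction energy a little less negative than for the trans isomer. It guessed one value for the barrier and one for the reaction energy.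

Now the height of the climb. Energies are given in electronic energy at ωB97M-V/def2-TZVP//B3LYP-D3(BJ)/def2-SVP in the gas phase and a barrier is counted from the reactant at its lowest located minimum, unless something else is named. For the chair saddle point, the calculation gives a barrier of 34.5 kcal/mol above the reactant at its lowest located minimum, in electronic energy at ωB97M-V/def2-TZVP//B3LYP-D3(BJ)/def2-SVP in the gas phase. The blind forecast of 26.0 kcal/mol for the barrier in electronic energy above the reactant at its lowest located minimum at ωB97M-V/def2-TZVP//B3LYP-D3(BJ)/def2-SVP in the gas phase lies 8.5 kcal/mol under the calculated value.

The minimum at the reactant end of the path is a starting point of its own. Counted from it, the same saddle point has a barrier of 26.3 kcal/mol above the minimum at the reactant end of the path, in electronic energy at ωB97M-V/def2-TZVP//B3LYP-D3(BJ)/def2-SVP in the gas phase.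

On the level of theory, one set of structures, the saddle point and the minima on both sides as optimised at B3LYP-D3(BJ)/def2-SVP, gives a barrier in electronic energy above the reactant at its lowest located minimum in the gas phase of 27.2 kcal/mol at B3LYP-D3(BJ)/def2-SVP, 29.4 kcal/mol at B3LYP/6-31G(d), 27.0 kcal/mol at B3LYP-D3(BJ)/def2-TZVP and 34.5 kcal/mol at ωB97M-V/def2-TZVP. Going from B3LYP-D3(BJ)/def2-SVP to B3LYP/6-31G(d)//B3LYP-D3(BJ)/def2-SVP, in electronic energy in the gas phase, raises the barrier, counted from the reactant at its lowest located minimum, by 2.2 kcal/mol. Going from B3LYP-D3(BJ)/def2-SVP to B3LYP-D3(BJ)/def2-TZVP//B3LYP-D3(BJ)/def2-SVP, in electronic energy in the gas phase, moves the barrier, counted from the reactant at its lowest located minimum, by 0.2 kcal/mol: the two values count as about the same.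

Last comes the medium. At B3LYP-D3(BJ)/def2-SVP, in electronic energy, a conductor-like polarizable continuum model of acetonitrile in place of the gas phase moves the barrier, counted from the reactant at its lowest located minimum, by 0.8 kcal/mol: the two values count as about the same, and at B3LYP-D3(BJ)/def2-SVP, in electronic energy, the SMD (solvation model based on density) continuum model of acetonitrile in place of the gas phase moves the barrier, counted from the reactant at its lowest located minimum, by 1.0 kcal/mol: the two values count as about the same. For toluene, at B3LYP-D3(BJ)/def2-SVP, in electronic energy, a conductor-like polarizable continuum model of toluene in place of the gas phase moves the barrier, counted from the reactant at its lowest located minimum, by 0.4 kcal/mol: the two values count as about the same, and at B3LYP-D3(BJ)/def2-SVP, in electronic energy, the SMD (solvation model based on density) continuum model of toluene in place of the gas phase moves the barrier, counted from the reactant at its lowest located minimum, by 0.8 kcal/mol: the two values count as about the same.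

Where does the step lead? The step ends with a reaction energy of -20.5 kcal/mol between the reactant and the product, each at its lowest located minimum, in electronic energy at ωB97M-V/def2-TZVP//B3LYP-D3(BJ)/def2-SVP in the gas phase. The blind forecast of -20.0 kcal/mol for the reaction energy in electronic energy between the reactant and the product, each at its lowest located minimum at ωB97M-V/def2-TZVP//B3LYP-D3(BJ)/def2-SVP in the gas phase lies 0.5 kcal/mol over the calculated value and counts as a hit. The path itself has a reaction energy of -28.2 kcal/mol between the minima at the two ends of the path, in electronic energy at ωB97M-V/def2-TZVP//B3LYP-D3(BJ)/def2-SVP in the gas phase. The same pair of minima has a reaction energy of -28.6 kcal/mol between the minima at the two ends of the path, in electronic energy at B3LYP-D3(BJ)/def2-SVP in the gas phase.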